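`CCOC(=O)[C:2]1=[CH:7][CH2:4][C:8](=[O:1])[C@H:9]1C`

An ethyl ester group sits on C2 and a methyl group on C9 in the cyclic ketone of the reaction `CCOC(=O)[C:2]1=[CH:7][CH2:4][C:8](=[O:1])[C@H:9]1C>>CCOC(=O)/[C:2]([CH:7]=[CH2:4])=[CH:9]/C.[C-:8]#[O+:1]`. As drawn, from left to right, this step is a cheletropic loss of carbon monoxide from a cyclic ketone to a diene. The ring of the ketone has five members, all of them carbon: C2, C7, C4, C8 and C9, in that sequence around the ring. C2 carries the ester group and is joined by a double bond to C7, which bears one hydrogen. C4 is a methylene group standing between C7 and the carbonyl carbon C8. C8 is double-bonded to O1 and carries no substituent beyond its ring bonds to C4 and C9. C9 bears one hydrogen and the methyl group, is a stereocentre as drawn, and closes the ring through its bond to C2. The ester-bearing C2 is thus the direct neighbour of C9 and stands two bonds from C4, through C7.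

Two bonds break in this step, both at C8: C4-C8 and C9-C8. No bond forms between labelled atoms as drawn. C8 departs with O1 as carbon monoxide, `[C-:8]#[O+:1]`, and C8-O1, a double bond in the ketone, is a triple bond in that small molecule, with a negative formal charge on C8 and a positive one on O1. The four remaining ring carbons stay connected as an open chain running C4, C7, C2, C9. Within that chain C4-C7 rises to a double bond. C2-C9 rises to a double bond. C7-C2 drops to a single bond. The organic product is the diene `[CH2:4]=[CH:7]/[C:2](=[CH:9]\C)C(=O)OCC`, in which C4 is a terminal methylene end, C7 bears one hydrogen, C2 still carries the ester group, and C9 still carries its methyl group and one hydrogen. No hydrogen moves between carbons: C4 has two hydrogens on both sides of the reaction, C7 and C9 one each. C9 is a stereocentre only in the ketone; in the diene the double bond C2-C9 is drawn with a defined geometry. One molecule goes in and two come out.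

Energies are electronic, at B3LYP-D3(BJ)/def2-SVP in the gas phase, counted from the minimum at the reactant end of the path; how far a bond has come means the share made of its change in Wiberg bond order between the path's two ends. 54.0 kcal/mol up to the saddle point, +27.8 kcal/mol from end to end of the path. At the saddle point C4-C8 measures 2.35 Å (bond order 0.29) and C9-C8 measures 1.98 Å (bond order 0.48). The 333 steps of its class, computed alike, have a median of 58% for how far the two breaking bonds have come at the saddle point, and eight of ten lie between 56% and 60%; here it is 60% on the mean: this step lies at the upper edge of that span, within a point of its end. Of these steps the half with a reaction energy of +28.4 kcal/mol or under has its saddle points at a median of 57%, the other half at 58%: within a point of each other: in this class the two halves do not part; this step is of the less uphill half. Three classes, computed alike and ordered by their median reaction energies, each with that median and, behind it, the median of how far the bonds have come at its saddle points: 405 steps of the kind a 1,3-dipolar cycloaddition of a sulfine (a thiocarbonyl oxide) to an alkyne: -57.5 kcal/mol, 30%; 43 steps of the kind a 4 pi electrocyclic ring closure of a pentadienyl cation: -19.5 kcal/mol, 29%; this step's own class, 333 steps: +28.4 kcal/mol, 58%. In this step's class the bonds have come within 2 points of the class's median in eight of ten or more of the steps: so much to allow for on a next step of the class. At the more reliable ωB97M-V/def2-TZVP the median reaction energy for the 1,3-dipolar cycloaddition of a sulfine to an alkyne would be about -50 kcal/mol in place of -57.5 kcal/mol.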